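The bonds at stake in `C[Se@@:2](=[O:6])[CH2:3][CH2:1]CCl>>C[Se:2][OH:6].ClC[CH:1]=[CH2:3]` are H1-O6, H1-C1, C3-Se2, C1-C3 and Se2-O6. H1-O6 forms. H1-C1 breaks, and C3-Se2 breaks in the same step. C1-C3 rises to a double bond, and Se2-O6 drops to a single bond. That makes one bond to form, two to break, a fourth that goes from single to double, and another that goes from double to single.

Read the starting material from the selenium outward. In `C[Se@@:2](=[O:6])[CH2:3][CH2:1]CCl` the selenium, Se2, carries three groups: a methyl group, the oxygen O6 drawn with a double bond, and a straight chain of three carbons with chlorine on its end carbon. The chain starts at C3, the methylene bonded to Se2. Next comes C1, a second methylene, and H1 is one of its two hydrogens. The third carbon of the chain holds the chlorine, and no bond to that carbon or to the chlorine changes. So the oxygen on selenium ends up bearing a hydrogen that began on the carbon next but one to selenium.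

Two molecules come out. One is `C[Se:2][OH:6]`: Se2 keeps its methyl group and O6, and O6 now carries the former H1. The other is `[CH2:3]=[CH:1]CCl`: C1 and C3 are the two ends of a new alkene, C3 is a terminal methylene, and the chloromethyl group stays on C1. The drawing marks the selenium of the starting material as a stereocentre; the selenium product has two groups on selenium, and that mark is gone. Everything that changes sits among the five atoms Se2, O6, C3, C1 and H1, and the methyl group and the chlorine end ride along.

No structure was relaxed in a solvent: each number there rests on single points at the gas-phase geometries and is set against the gas phase; energies are electronic, at B3LYP-D3(BJ)/def2-SVP, the barrier counted from the minimum at the reactant end of the path; 0.5 kcal/mol or less counts as about the same. In the calculation the selenoxide faces a barrier of 19.1 kcal/mol in the gas phase. In acetonitrile the conductor-like model raises the barrier by 1.7 kcal/mol and SMD raises it by 1.2 kcal/mol. In toluene the conductor-like model raises the barrier by 0.9 kcal/mol and SMD raises it by 0.4 kcal/mol: the second counts as about the same as in the gas phase. In the conductor-like model the barrier comes out 0.8 kcal/mol higher in acetonitrile than in toluene. The charges are IAO charges. The named atoms are the selenium Se2, the oxygen O6, the carbons C3 and C1 and the hydrogen H1 as drawn: H1-O6 forms, H1-C1 and C3-Se2 break, C1-C3 gains double-bond character, and Se2-O6 drops to a single bond. Signs aside, the named atoms bear 0.49 e less charge at the transition state than at the reactant end of the path. Take 100 steps computed alike whose named atoms bear over 0.10 e less charge, signs aside, at the transition state: acetonitrile in the conductor-like model lowers the barrier in 31 of them, leaves it about the same in 36 and raises it in 33; this step is among the 33 with the higher barrier; in SMD acetonitrile raises this step's barrier.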